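`C[C:5]1=[C:3](Cl)[C@@H:4]2CC[C@H:6]1[C:9]2=[O:8]>>C[C:5]1=[CH:6]CC[CH:4]=[C:3]1Cl.[C-:9]#[O+:8]`

`C[C:5]1=[C:3](c2ccccc2)[C@@H:4]2CC[C@H:6]1[C:9]2=[O:8]>>C[C:5]1=[CH:6]CC[CH:4]=[C:3]1c1ccccc1.[C-:9]#[O+:8]`

The two reactions drawn here belong to one class: read from left to right, each is a cheletropic loss of carbon monoxide from a cyclic ketone to a diene.

The one change between the two drawings: C3 carries a chlorine atom in the chloro member and a phenyl ring in the phenyl member. Everything else is the same, so what comes next goes for both. Each reactant is a bridged bicyclic ketone built on a six-membered carbon ring. C3 and C5 are joined by the drawn ring double bond, and C5 bears a methyl group. C4 and C6 are the bridgeheads: a chain of two methylene groups links them, and so does the carbonyl carbon C9, with O8 double-bonded to it.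

Two bonds break, C4-C9 and C6-C9, and no new bond forms between atoms that start apart. In the same step C4-C3 rises to a double bond, C5-C6 rises to a double bond, and C3-C5 drops to a single bond. C9-O8, double in the ketone, is drawn triple in the carbon monoxide that leaves. The varied group sits on C3, which is in neither breaking bond and is directly bonded to C4, one end of C4-C9. The products are carbon monoxide and a six-membered ring diene with its double bonds at C5-C6 and C4-C3, methyl still on C5 and chlorine or phenyl still on C3.

One set of geometries, from the gas phase, serves both media; at 1.0 kcal/mol or less a gap counts as too close to call; all barriers here are electronic energies from one level, B3LYP-D3(BJ)/def2-SVP; for either member a barrier is the height above the reactant at its lowest located minimum.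

The chloro member comes to a barrier of 35.3 kcal/mol in the gas phase, the phenyl member to one of 36.6 kcal/mol; the gap is 1.3 kcal/mol, and the lower barrier is the chloro member's.

In a conductor-like polarizable continuum model of toluene, the chloro member has a barrier of 36.2 kcal/mol and the phenyl member one of 37.8 kcal/mol: the chloro member has the lower one, by 1.6 kcal/mol.

The chloro member's barrier moves by +0.9 kcal/mol from the gas phase to the conductor-like model of toluene, the phenyl member's by +1.2 kcal/mol; with its sign, as the phenyl member's barrier less the chloro member's, the gap reads +1.3 kcal/mol and then +1.6 kcal/mol: a move of 0.3 kcal/mol.

Taking the counted pairs of the class together, 320 pairs of 264 reactions, the same change of medium moves a barrier by 1.1 kcal/mol in the median and a pair's gap by 0.1 kcal/mol, sizes without sign; eight of ten gaps move by 0.3 kcal/mol or less; the order that is called in the gas phase, in 131 pairs, stands in the conductor-like model of toluene in 122, is turned round in none and is too close to call in 9; this pair is one of those counted.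

Turning to a further pair of the class, the estimate of the gap in the conductor-like model of toluene is the gap in the gas phase, to within 0.3 kcal/mol in eight cases of ten; the barriers themselves move at least twice as far: 1.1 kcal/mol in the median against 0.1 kcal/mol; the 0.3 kcal/mol comes from the spread of the gaps' moves and holds nothing of the error of the continuum model.

This pair's gap moves by 0.3 kcal/mol, within the 0.3 kcal/mol that eight of ten keep; the pair's order holds: the chloro member has the lower barrier in the gas phase and in the conductor-like model of toluene.

How often such an estimate holds was counted on some computed cases of the class; for further cases it may hold less often.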